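`O=[C:5]1[O:1][CH2:6][CH:3]=[CH:4][C@H:9]1C1CC1>>O=[C:5]=[O:1].C1CC1/[CH:9]=[CH:4]/[CH:3]=[CH2:6]`

`O=[C:5]1[O:1][CH2:6][CH:3]=[CH:4][C@H:9]1C(F)(F)F>>O=[C:5]=[O:1].FC(F)(F)/[CH:9]=[CH:4]/[CH:3]=[CH2:6]`

The two reactions shown share their class: either one, taken from left to right as drawn, is a retro-hetero-Diels-Alder loss of carbon dioxide from a 3,6-dihydro-2-pyranone to a diene.

Shared by the cyclopropyl member and the trifluoromethyl member: the labelled skeleton and every bond change. On the left-hand side of each stands one molecule built on a six-membered ring with one ring oxygen. Its ring atoms in order are the carbonyl carbon C5, O1, the methylene carbon C6, C3 and C4 joined by a double bond, and C9, which is bonded to C5. On the right-hand side of each stand two molecules: carbon dioxide, holding C5, O1 and the carbonyl oxygen, and an open-chain diene with the carbon chain C9, C4, C3, C6. C9-C5 and C6-O1 break. C9-C4, C3-C6 and O1-C5 each rise to a double bond, and C4-C3 drops to a single bond. The changed group is the one on C9: a cyclopropyl group in the cyclopropyl member, a trifluoromethyl group in the trifluoromethyl member. On the left-hand side C9 is the ring carbon between C5 and C4, so the group sits directly on an atom whose bonds change. On the right-hand side it sits on that same atom, now the diene end opposite C6, and the carbon dioxide carries no part of it.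

Lower means further towards the negative; at 1.0 kcal/mol or less apart, two reaction energies are too close to call; right-hand side less left-hand side, taken between the separate, relaxed molecules of the two sides: that is either member's reaction energy; in the solvent model no structure is relaxed again: reactants and products stand as optimised in the gas phase; what is compared throughout is the electronic reaction energy at B3LYP-D3(BJ)/def2-SVP.

The cyclopropyl member's reaction energy in the gas phase amounts to -2.4 kcal/mol, the trifluoromethyl member's to -1.1 kcal/mol; the cyclopropyl member's reaction energy is the lower of the two, by 1.3 kcal/mol.

The reaction energies in a conductor-like polarizable continuum model of acetonitrile are 0.6 kcal/mol (the cyclopropyl member) and 1.6 kcal/mol (the trifluoromethyl member); with a difference of 1.0 kcal/mol no lower member is named.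

Subtracting the cyclopropyl member's reaction energy from the trifluoromethyl member's gives the energy of a formal exchange: the trifluoromethyl member's reaction forwards, the cyclopropyl member's backwards.

From the gas phase to the conductor-like model of acetonitrile, +3.0 kcal/mol is the shift of the cyclopropyl member's reaction energy and +2.7 kcal/mol that of the trifluoromethyl member's: the difference goes from +1.3 kcal/mol to +1.0 kcal/mol, a change of 0.3 kcal/mol.

For 300 pairs from 247 reactions of the class, this change of medium shifts a reaction energy by 3.2 kcal/mol and the difference within a pair by 0.5 kcal/mol, median sizes; in eight pairs out of ten the difference changes by at most 1.0 kcal/mol; for the 215 pairs that can be ranked in the gas phase, the ranking in the conductor-like model of acetonitrile is the same in 198, reversed in 1 and too close to call in 16; this pair was itself counted.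

Given a further pair from this class, estimate the difference in the conductor-like model of acetonitrile by the one in the gas phase; eight times out of ten the two lie within 1.0 kcal/mol; the ranking is kept in 198 of 215 ranked pairs; single reaction energies are shifted at least twice as much, 3.2 kcal/mol against 0.5 kcal/mol in the median; the 1.0 kcal/mol reflects how the differences scatter, not how accurate the continuum model is.

This pair's own difference changes by 0.3 kcal/mol between the two settings, within the rule's 1.0 kcal/mol; and a ranking is possible in the gas phase (the cyclopropyl member lower) but not in the conductor-like model of acetonitrile.

How often such an estimate holds was counted on some computed cases of the class; for further cases it may hold less often.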